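Question: for the ring closure `c1coc([C:8](/[CH:3]=[CH:2]\[CH:4]=[CH2:1])=[CH2:6])n1>>c1coc([C:8]2=[CH:3][CH:2]=[CH:4][CH2:1][CH2:6]2)n1`, what did a forecast made from the structures alone say about the barrier, the length of the new bond and the look of the transition state, and what does the calculation return on each point?

The forecaster could see the two drawn structures, the list of bonds that change, and the level and medium at which an answer was wanted. It could see no energy, no optimised geometry, no bond order and no charge. What the drawing shows is this. The reactant `[CH2:1]=[CH:4]/[CH:2]=[CH:3]\[C:8](=[CH2:6])c1ncco1` is an open chain of six carbon atoms running C1, C4, C2, C3, C8, C6. The chain carries three double bonds, and the middle one is drawn cis. Both ends, C1 and C6, are methylene groups. An oxazolyl ring hangs on C8, an inner carbon of the chain. In the product `[CH:2]1=[CH:4][CH2:1][CH2:6][C:8](c2ncco2)=[CH:3]1` the chain has become a six-membered ring. C1-C6 forms as the only new bond, and no bond breaks. C4-C2 rises to a double bond and C3-C8 rises to a double bond. C1-C4 drops to a single bond, C2-C3 drops to a single bond, and C8-C6 drops to a single bond. The oxazolyl ring itself is drawn the same on both sides.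

From this the forecaster reasoned toward a barrier in three moves. It thought that an unsubstituted closure of this kind would set the base value. The forecaster argued that the oxazolyl group is conjugated with the chain in the reactant and with the new diene in the product, so that it should change the barrier only slightly. The forecaster assumed that the lowest minimum of the reactant would be an extended form of the chain, and it reasoned that the cost of reaching the reacting form would come on top of the base value. For the geometry, the forecaster pictured the two methylene ends approaching while the double bonds shift inward. It expected the distance between the ends at the saddle point to lie between the product's bond length and the open chain, with the double bonds only partly shifted. The forecaster concluded that the transition state would be central.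

Now the calculation, beginning with the course of the path: the path has a single stage. On geometry, the optimised saddle point has C1-C6 measuring 2.28 Å at the transition state, set against C1-C6 measuring 1.53 Å at the product end of the path. The blind forecast of 2.15 Å for C1-C6 at the transition state came out 0.13 Å too short, which counts as a hit.

The next question is how far the bonds have come at that point. A convention is needed here: the charges are IAO charges and the bond orders are of Wiberg's kind, in the IAO basis, at B3LYP-D3(BJ)/def2-SVP. The new bond appears as C1-C6 with a bond order of 0.41 at the transition state, and C1-C6 has made 40% of its change in bond order. The two bonds on their way to double bonds are C4-C2 with a bond order of 1.39 and C3-C8 with a bond order of 1.32. The other three bonds of the chain are C1-C4 with a bond order of 1.50, C2-C3 with a bond order of 1.48 and C8-C6 with a bond order of 1.42. As to where the saddle point lies along the path, the blind forecast that the transition state would be central holds: the transition state is central.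

The charges on the two methylene ends come next. C1 carries -0.28 e on C1 at the reactant end of the path and -0.27 e on C1 at the transition state. C6 carries -0.27 e on C6 at the reactant end of the path and -0.27 e on C6 at the transition state.

What remains is energy, and for that a second convention applies: the level is ωB97M-V/def2-TZVP//B3LYP-D3(BJ)/def2-SVP in the gas phase and the energies are given in electronic energy, unless something else is named; a barrier is counted from the reactant at its lowest located minimum. Across the whole step the computed balance is a -24.5 kcal/mol reaction energy in electronic energy between the separate, relaxed molecules of the two sides at ωB97M-V/def2-TZVP//B3LYP-D3(BJ)/def2-SVP in the gas phase. The medium was varied as well: going from the gas phase to the SMD (solvation model based on density) continuum model of toluene at B3LYP-D3(BJ)/def2-SVP, in electronic energy, moves the barrier, counted from the reactant at its lowest located minimum, by 0.7 kcal/mol, which counts as about the same, and going from the gas phase to the SMD (solvation model based on density) continuum model of acetonitrile at B3LYP-D3(BJ)/def2-SVP, in electronic energy, moves the barrier, counted from the reactant at its lowest located minimum, by 1.0 kcal/mol, which counts as about the same. For the climb from the reactant to the saddle point the calculation finds a barrier of 26.7 kcal/mol in electronic energy above the reactant at its lowest located minimum at ωB97M-V/def2-TZVP//B3LYP-D3(BJ)/def2-SVP in the gas phase. The blind forecast of 32.0 kcal/mol for the barrier in electronic energy above the reactant at its lowest located minimum at ωB97M-V/def2-TZVP//B3LYP-D3(BJ)/def2-SVP in the gas phase came out 5.3 kcal/mol too high.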